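`[CH2:5]=[CH:4][CH:2]=[O:1].C1C[CH:9]=[CH:8]1`

The ring of atoms in which the bonds change has six members, O1, C2, C4, C5, C8 and C9, in the step `[CH2:5]=[CH:4][CH:2]=[O:1].C1C[CH:9]=[CH:8]1>>C1C[C@H:9]2[O:1][CH:2]=[CH:4][CH2:5][C@@H:8]12`. As drawn, from left to right, this step is a hetero-Diels-Alder reaction of a heterodiene with an alkene. Left side, two molecules. The heterodiene `[CH2:5]=[CH:4][CH:2]=[O:1]` is an open chain of four heavy atoms, an aldehyde with O1 as its carbonyl oxygen, C2 as its carbonyl carbon and C5 as the methylene end of its vinyl group. The alkene `[CH:9]1=[CH:8]CC1` is cyclobutene, with C8-C9 as its double bond. Right side, one molecule, `[CH:4]1=[CH:2][O:1][C@@H:9]2CC[C@@H:8]2[CH2:5]1`: a six-membered ring holding O1, fused along C8-C9 to a four-membered ring. C5-C8 forms and O1-C9 forms, tying the two ends of the chain to the two alkene carbons. C5-C4 drops to a single bond, C2-O1 drops to a single bond, and C8-C9 drops to a single bond. C4-C2 rises to a double bond. Note to self: C5 carries just its two hydrogens, C8 and C9 carry one hydrogen each, and both of these are stereocentres in the product as drawn. A single level serves throughout, B3LYP-D3(BJ)/def2-SVP in the gas phase, for geometries and harmonic frequencies too; throughout this class two molecules become one; each reaction energy is the difference between the separate, relaxed molecules of the two sides: what the product side has, less what the reactant side has. This step's reaction energy is -37.0 kcal/mol in electronic energy and -31.0 kcal/mol with zero-point energy: a correction of +6.0 kcal/mol. The correction is a change in zero-point energy, the energy that every vibration keeps even at absolute zero: one molecule made from two has more vibrations than the two had together. Over 22,029 computed steps of every class in which two molecules become one (up to 28 non-hydrogen atoms), +4.5 kcal/mol is the median correction, and from +3.4 kcal/mol to +5.6 kcal/mol lie four in five; without a class to go by, the estimate is the electronic reaction energy plus 4.5 kcal/mol, give or take 1.1 kcal/mol. That margin comes from the classes counted, most of them cycloadditions, and holds less often outside them. For the 174 steps counted in this class alone the correction has a median of +5.3 kcal/mol and spans +4.9 kcal/mol to +6.0 kcal/mol in four cases of five; this step lies at the upper end of that range. The reaction energy with zero-point energy of a further step of this class is estimated by its electronic reaction energy plus 5.3 kcal/mol, the margin being 0.7 kcal/mol, that range's farthest reach from its median; such a margin covers the correction alone and says nothing of how accurate either reaction energy is. Here the rule by the count of molecules yields -32.5 kcal/mol and the calculation -31.0 kcal/mol: a gap of 1.5 kcal/mol, outside that rule's margin of 1.1 kcal/mol. The class's rule on this step: -37.0 kcal/mol plus 5.3 kcal/mol gives -31.7 kcal/mol, 0.7 kcal/mol from the computed -31.0 kcal/mol, inside the class's margin of 0.7 kcal/mol; of the two the class's rule lands nearer.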